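We begin with the ring of atoms in which the bonds change, and to see it we write the whole step on the board: `CC[N+:8](=[CH2:2])[O-:4].CCC(=O)/[CH:3]=[CH:6]\C>>CCC(=O)[C@@H:3]1[O:4][N:8](CC)[CH2:2][C@@H:6]1C`. In one molecule, C2 is doubly bonded to N8, and N8 also holds O4 and an ethyl group. N8 carries the positive formal charge and O4 the negative one. In the other molecule, C3 and C6 share a double bond; C3 carries the propanoyl group and C6 a methyl group. Five atoms make up the ring at the saddle point: C2, N8, O4, C3 and C6. Two bonds form, C2-C6 and O4-C3. C2-N8 drops to a single bond, and so does C6-C3. The step drawn here, read from left to right, is a 1,3-dipolar cycloaddition of a nitrone to an alkene. The transition state here is exo, with the carbonyl of the propanoyl group s-cis to the reacting C6-C3 double bond.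

The saddle point and the minima on both sides are optimised at B3LYP-D3(BJ)/def2-SVP in gas phase, and each other level we look at today is a single point on those structures. That leaves us with three questions. How high is the barrier? How much energy does the whole step give back? And how far do these numbers differ from level to level?

Here the level is B3LYP-D3(BJ)/def2-SVP in the gas phase, energies are told in electronic energy and a barrier is measured from the separated molecules, save where something else is named. For the climb to the saddle point, the calculation gives a 3.7 kcal/mol barrier in electronic energy above the separated molecules at B3LYP-D3(BJ)/def2-SVP in the gas phase. Across the whole step, we arrive at a reaction energy that comes to -29.8 kcal/mol in electronic energy between the separate, relaxed molecules of the two sides at B3LYP-D3(BJ)/def2-SVP in the gas phase.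

Now we take the other basis sets in turn, on these same structures. Next on the board is B3LYP-D3(BJ)/6-31G(d). What does this level give for the saddle point? For the climb we write down a 3.6 kcal/mol barrier in electronic energy above the separated molecules at B3LYP-D3(BJ)/6-31G(d)//B3LYP-D3(BJ)/def2-SVP in the gas phase. The whole step comes out with a reaction energy that comes to -31.1 kcal/mol in electronic energy between the separate, relaxed molecules of the two sides at B3LYP-D3(BJ)/6-31G(d)//B3LYP-D3(BJ)/def2-SVP in the gas phase. With B3LYP-D3(BJ)/def2-SVP as the reference, B3LYP-D3(BJ)/6-31G(d)//B3LYP-D3(BJ)/def2-SVP moves the barrier, counted from the separated molecules, by no more than 0.1 kcal/mol, in electronic energy in the gas phase: the two values count as about the same.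

Then comes B3LYP-D3(BJ)/def2-TZVP, and we ask the same two things of it. For the saddle point, our entry is a 9.2 kcal/mol barrier in electronic energy above the separated molecules at B3LYP-D3(BJ)/def2-TZVP//B3LYP-D3(BJ)/def2-SVP in the gas phase. Beside it on the board goes a reaction energy that comes to -23.0 kcal/mol in electronic energy between the separate, relaxed molecules of the two sides at B3LYP-D3(BJ)/def2-TZVP//B3LYP-D3(BJ)/def2-SVP in the gas phase. With B3LYP-D3(BJ)/def2-SVP as the reference, B3LYP-D3(BJ)/def2-TZVP//B3LYP-D3(BJ)/def2-SVP gives a barrier, counted from the separated molecules, that is 5.5 kcal/mol higher, in electronic energy in the gas phase. Outside that comparison, for steps of this kind the more reliable ωB97M-V/def2-TZVP puts the reaction energy about 12 kcal/mol lower than B3LYP-D3(BJ)/def2-TZVP does, which would make it about -35 kcal/mol for this step. ωB97M-V/def2-TZVP also gives this step a barrier of 9.6 kcal/mol.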